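The forecaster thought the formyl group on the ring would be the thing to watch. I write the step down: `CN(C)C(=O)[C:1]1=[CH:6][CH:9]=[CH:3][C@@:2]1(C)[CH:4]=O>>CN(C)C(=O)[C:1]1=[C:2](C)[C@H:3]([CH:4]=O)[CH:9]=[CH:6]1`. As drawn, from left to right, this step is a [1,5]-sigmatropic shift of an acyl group around a cyclopentadiene ring.

I read the drawing before anything else. The ring has five carbons: C1, C6, C9, C3 and C2. C1 bears the dimethylamide group. C2 is the saturated ring carbon. It bears a methyl group and the formyl group, whose carbon is C4. On the left, C1 is double-bonded to C6, and C9 is double-bonded to C3. On the right, C4 sits on C3, and C3 bears a hydrogen. C4-C2 breaks. C4-C3 forms. C2-C1 rises to a double bond. C9-C6 rises to a double bond. C3-C9 drops to a single bond. C6-C1 drops to a single bond. The ring stays intact, with its five carbons on both sides.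

Now I follow the reasoning from the structures alone. The forecaster reasoned that the carbonyl carbon could use its low-lying antibonding orbital to hold on to both ring ends at once. The forecaster expected this to make the shift markedly easier than a methyl migration. The amide on C1 should disturb the shift only mildly. The forecaster inferred a barrier from that comparison.

The two ends of the path came next. The forecaster judged them to be close in energy. The product would gain a more substituted double bond carrying the methyl group, and it would stay conjugated to the amide. With so small a bias the transition state should be close to symmetric. The forecaster concluded that it would be central, with C4 roughly midway between C2 and C3. Both partial bonds should be clearly stretched. The forecaster expected C4-C2 to stay slightly shorter than C4-C3 because a quaternary carbon would be the one departing.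

I commit to that as the starting position and open the calculation. Energy comes first. Unless the sentence names something else, read every energy as electronic energy at ωB97M-V/def2-TZVP on geometries from B3LYP-D3(BJ)/def2-SVP in the gas phase and every barrier as measured from the minimum at the reactant end of the path. The computed climb comes out as a barrier of 24.5 kcal/mol at ωB97M-V/def2-TZVP//B3LYP-D3(BJ)/def2-SVP in the gas phase, in electronic energy, above the minimum at the reactant end of the path. The blind forecast of 24.0 kcal/mol for the barrier in electronic energy above the minimum at the reactant end of the path at ωB97M-V/def2-TZVP//B3LYP-D3(BJ)/def2-SVP in the gas phase proved 0.5 kcal/mol too low, which counts as a hit. For the whole step the calculation has a -0.2 kcal/mol reaction energy at ωB97M-V/def2-TZVP//B3LYP-D3(BJ)/def2-SVP in the gas phase, in electronic energy, between the minima at the two ends of the path.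

Now the geometry, one bond at a time. I take the bond to C2. The path opens with C4-C2 measuring 1.57 Å at the reactant end of the path. The optimised saddle point has C4-C2 measuring 1.93 Å at the transition state. The forecast of 2.12 Å for C4-C2 proved 0.19 Å too long. I move to the bond to C3. The path closes with C4-C3 measuring 1.53 Å at the product end of the path. The same saddle point has C4-C3 measuring 1.90 Å at the transition state. The forecast of 2.18 Å for C4-C3 proved 0.28 Å too long.

Next I look at the vibrations of the saddle point. The structure has a single imaginary frequency of 531i cm-1. Of the stretching of the two forming and breaking bonds in the imaginary mode, C4-C3 makes up 54%.

Distances are settled, and I turn to the electrons. By bond order is meant the Wiberg bond order in the IAO basis, by charge the IAO charge, at B3LYP-D3(BJ)/def2-SVP. Around C4 the transition state has a C4-C3 bond order of 0.44 at the transition state and a C4-C2 bond order of 0.39. On the ring, the two bonds marked for double-bond character stand with a C2-C1 bond order of 1.29 and a C9-C6 bond order of 1.47. The other two ring bonds stand with a C3-C9 bond order of 1.32 and a C6-C1 bond order of 1.36.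

Charges are worth one pass, each atom beside itself. The migrating carbon starts as C4 with a charge of 0.29 e at the reactant end of the path and stands as C4 with a charge of 0.28 e at the transition state. The carbon it leaves pairs C2 with a charge of -0.02 e at the reactant end of the path with C2 with a charge of 0.02 e at the transition state. The carbon it reaches pairs C3 with a charge of -0.12 e at the reactant end of the path with C3 with a charge of -0.16 e at the transition state.

One question remains: how far along the path is the saddle point? I take the bonds at C4 in turn. C4-C3 has covered 45% of the way to its product bond order. C4-C2 has covered 57% of the way to its product bond order. On average the two forming and breaking bonds stand at 51% of their change in bond order. The two bonds keep pace with a synchronicity of 0.88 at the transition state. The blind forecast that the transition state would be central holds: the saddle point is central.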